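The bonds to make in `[CH:5]#[N+:4][S-:8].CO[C@H](C)[CH:9]=[O:6]>>CO[C@H](C)[C@@H:9]1[CH:5]=[N:4][S:8][O:6]1` are C5-C9 and S8-O6. What has to give way for them? Read off the drawing, the carbon-nitrogen bond C5-N4 is triple on the left and double on the right, and C9-O6 drops to a single bond. The atoms C9, C5, N4, S8 and O6 end up in the five-membered ring of `CO[C@H](C)[C@@H:9]1[CH:5]=[N:4][S:8][O:6]1`, and the carbon bearing the methoxy group stays on C9 as a side chain. As drawn, from left to right, this step is a 1,3-dipolar cycloaddition of a nitrile sulfide to a carbonyl group. This way round is computed here as a rival to the other one; whether partners of these two kinds take it in an experiment is not said here.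

A sceptic wants to know where any energy for this step comes from, since a barrier belongs to a level. The saddle point and the minima on both sides were optimised at B3LYP-D3(BJ)/def2-SVP, and every other level here is a single point on those geometries. Three things are open. How high is the barrier at each level? What reaction energy does each level assign? And how far does each barrier stand from the one at the geometry's own level? Energies are given in electronic energy at B3LYP-D3(BJ)/def2-SVP in the gas phase, unless something else is named, and a barrier is counted from the separated molecules.

Begin at the geometry's own level, where the calculation finds a 9.7 kcal/mol barrier in electronic energy above the separated molecules at B3LYP-D3(BJ)/def2-SVP in the gas phase. What becomes of that number when the basis set alone is exchanged? The step then faces a 9.4 kcal/mol barrier in electronic energy above the separated molecules at B3LYP-D3(BJ)/6-31G(d)//B3LYP-D3(BJ)/def2-SVP in the gas phase. Three further levels remain, and each must be asked the same question. The first brings a 15.9 kcal/mol barrier in electronic energy above the separated molecules at M06-2X/def2-TZVP//B3LYP-D3(BJ)/def2-SVP in the gas phase. The second brings a 14.5 kcal/mol barrier in electronic energy above the separated molecules at ωB97M-V/def2-TZVP//B3LYP-D3(BJ)/def2-SVP in the gas phase. The third brings a 15.8 kcal/mol barrier in electronic energy above the separated molecules at ωB97X-D/def2-TZVP//B3LYP-D3(BJ)/def2-SVP in the gas phase.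

A barrier leaves the far end of the path unknown. What lies between the two sides of the step? The calculation assigns the step a reaction energy in electronic energy between the separate, relaxed molecules of the two sides at B3LYP-D3(BJ)/def2-SVP in the gas phase that comes to -19.9 kcal/mol. The exchanged basis set yields a reaction energy in electronic energy between the separate, relaxed molecules of the two sides at B3LYP-D3(BJ)/6-31G(d)//B3LYP-D3(BJ)/def2-SVP in the gas phase that comes to -22.1 kcal/mol. The three further levels, in the same sequence, yield a reaction energy in electronic energy between the separate, relaxed molecules of the two sides at M06-2X/def2-TZVP//B3LYP-D3(BJ)/def2-SVP in the gas phase that comes to -26.2 kcal/mol; then a reaction energy in electronic energy between the separate, relaxed molecules of the two sides at ωB97M-V/def2-TZVP//B3LYP-D3(BJ)/def2-SVP in the gas phase that comes to -30.0 kcal/mol; and then a reaction energy in electronic energy between the separate, relaxed molecules of the two sides at ωB97X-D/def2-TZVP//B3LYP-D3(BJ)/def2-SVP in the gas phase that comes to -25.9 kcal/mol.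

That leaves the last question, how far each barrier lies from the reference, asked level by level. For the exchanged basis set, set against B3LYP-D3(BJ)/def2-SVP, B3LYP-D3(BJ)/6-31G(d)//B3LYP-D3(BJ)/def2-SVP moves the barrier, counted from the separated molecules, by 0.3 kcal/mol, which counts as about the same, both in electronic energy in the gas phase. Turning to the first of the three further levels, set against B3LYP-D3(BJ)/def2-SVP, M06-2X/def2-TZVP//B3LYP-D3(BJ)/def2-SVP raises the barrier, counted from the separated molecules, by 6.2 kcal/mol, both in electronic energy in the gas phase. For the second, set against B3LYP-D3(BJ)/def2-SVP, ωB97M-V/def2-TZVP//B3LYP-D3(BJ)/def2-SVP raises the barrier, counted from the separated molecules, by 4.8 kcal/mol, both in electronic energy in the gas phase. And for the third, set against B3LYP-D3(BJ)/def2-SVP, ωB97X-D/def2-TZVP//B3LYP-D3(BJ)/def2-SVP raises the barrier, counted from the separated molecules, by 6.1 kcal/mol, both in electronic energy in the gas phase.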